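The bonds to be made and broken are those of `[H]/N=[C:7](\C[CH:6]=[C:3](N)N)[NH2:5]>>[H]/N=[C:7]1\C[C@@H:6]1[C:3](N)(N)[NH2:5]`: C7-C6 and C3-N5 form, C7-N5 breaks, and C3-C6 drops to a single bond. A carbon-carbon bond forms, a carbon-nitrogen bond forms, a carbon-nitrogen bond breaks and a carbon-carbon double bond becomes a single bond: this step and the other members of its class, steps that start from one molecule, taken from two public data sets and computed anew, share this pattern of bonds. In the steps of one class the same bonds change and the same ones share an atom; the members have at most 10 non-hydrogen atoms. The reactant is an open chain of four carbons with four nitrogens attached, and it is neutral as drawn. At one end stands C7, which bears N5 as an amino group and an imine nitrogen carrying one hydrogen. A methylene carbon links C7 to C6. C6 bears one hydrogen and is doubly bonded to C3, the other end of the chain, which carries two further amino groups. In the reactant, C7 and C6 are joined through the methylene carbon alone, and N5 and C3 stand at opposite ends of the chain. At the saddle point the reacting atoms C7, C6, C3 and N5 form a ring of four atoms. New in the product is a ring of three carbons: C7, C6 and the methylene carbon. C7 now bears no amino group, C6 is a stereocentre as drawn with C3 outside the ring, and C3 bears three amino groups, N5 among them. Electronic energies in the gas phase, barriers from the minimum at the reactant end of the path; both levels on geometries from B3LYP-D3(BJ)/def2-SVP. -0.5 kcal/mol: by so much this step's barrier moves from M06-2X/def2-TZVP, 77.0 kcal/mol, to ωB97M-V/def2-TZVP, 76.5 kcal/mol. Over 182 steps of the class, computed alike, that change has a median of -1.1 kcal/mol; its middle eight tenths run from -2.2 kcal/mol to -0.2 kcal/mol: this step lies inside that span. What carries over to a next step computed alike is the barrier at M06-2X/def2-TZVP plus the class's median, with an allowance of 1.1 kcal/mol, as an estimate of the barrier at ωB97M-V/def2-TZVP: eight of ten or more of the counted steps lay inside. If nothing is added, this step's barrier at M06-2X/def2-TZVP is 0.5 kcal/mol off the one at ωB97M-V/def2-TZVP; the sum with the median, 75.9 kcal/mol, is 0.6 kcal/mol off, within the allowance; on this step the median added makes the miss larger, not smaller. The 182 steps counted include this step.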